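The bonds to be made and broken stand on the labelled atoms of the reaction `C[C:7](C)=[CH2:9].N[O:6][CH3:8]>>C[C:7](C)([O:6]N)[CH2:9][CH3:8]`. Sorted by what happens to the bonds, this step stands with steps that start from two molecules, from a public data set, recomputed alike, in which likewise a carbon-carbon bond forms, a carbon-oxygen bond forms, a carbon-oxygen bond breaks and a carbon-carbon double bond becomes a single bond. Membership goes by the changing bonds and by which of them share an atom, not by what else the molecules bear; the largest member has 10 non-hydrogen atoms. C8-C9 and O6-C7 are the two bonds that form, O6-C8 is the one that breaks, and C7-C9 drops to a single bond. One molecule, `[CH2:9]=[C:7](C)C`, is an alkene. Its double bond joins C7, which bears two methyl groups, to C9, a methylene end with two hydrogens. The partner, `[CH3:8][O:6]N`, has O6 between an amino group and the methyl carbon C8, which bears three hydrogens. Both molecules are neutral and acyclic. The step is an addition across the C7-C9 double bond of the two ends of the O6-C8 bond: C7, the carbon with the methyl groups, takes O6, and C9, the unsubstituted end, takes C8. At the saddle point the reacting atoms O6, C7, C9 and C8 form a ring of four atoms. Every atom of both molecules appears in the product, `[CH3:8][CH2:9][C:7](C)(C)[O:6]N`, with no by-product. There C7 bears O6, C9 and its two methyl groups, O6 links C7 to the amino group, and C9 is a methylene between C7 and C8, the end of an ethyl group on C7. On geometries from B3LYP-D3(BJ)/def2-SVP throughout: electronic energies in the gas phase, with barriers from the separated molecules. From B3LYP/def2-SVP to B3LYP-D3(BJ)/def2-SVP this step's barrier goes from 72.9 kcal/mol to 66.8 kcal/mol: by -6.1 kcal/mol. Eight of ten of the 179 steps of its class computed alike show a move between -8.1 kcal/mol and -5.2 kcal/mol, with a median of -6.4 kcal/mol: this step lies inside that span. With the median of the class added, the barrier at B3LYP/def2-SVP met the one at B3LYP-D3(BJ)/def2-SVP within 1.7 kcal/mol in eight of ten or more of the counted steps; the same sum and allowance serve for a next step computed alike. If nothing is added, this step's barrier at B3LYP/def2-SVP is 6.1 kcal/mol off the one at B3LYP-D3(BJ)/def2-SVP; once the median is added the distance is 0.3 kcal/mol (the sum: 66.5 kcal/mol): within the allowance. This step belongs to the 179 steps counted.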